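Which groups sit on the reacting atoms of `N#Cc1cccc(/[N:9]=[CH:3]/[C:8]2=[C:5]([CH3:4])CCC2)c1>>N#Cc1cccc([NH:9]/[CH:3]=[C:8]2/CCC[C:5]2=[CH2:4])c1`? On the left, N9 carries a benzene ring with a cyano group meta to it, and N9 is doubly bonded to C3. C3 bears one hydrogen and is joined to C8, a member of a five-membered carbocycle. C5, the ring neighbour of C8, carries the methyl carbon C4, and C4 holds H4 beside two further hydrogens.

The step drawn here, read from left to right, is a [1,5] sigmatropic shift of hydrogen from a methyl group, cis to the imine carbon and facing the lone pair of nitrogen, to the nitrogen of a 1-azadiene, giving a dienamine.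

What are the two molecules? The left one is a neutral imine whose carbon stands on a cyclopentene, and C5-C8 is the double bond of that ring. The right one, `[CH2:4]=[C:5]1CCC/[C:8]1=[CH:3]/[NH:9]c1cccc(C#N)c1`, is also neutral. Its N9 is a secondary amine nitrogen, with single bonds to the former H4, C3 and the benzene ring. Its C3 is doubly bonded to C8, and C4 is a methylene end doubly bonded to C5, each of these double bonds lying outside the ring, on neighbouring ring carbons.

Which bonds are new and which are gone? H4-N9 forms and H4-C4 breaks, as H4 passes from C4 to N9.

What becomes of the bonds between the heavy atoms? C4-C5 rises to a double bond, and C8-C3 rises to a double bond. C5-C8 drops to a single bond, and C3-N9 drops to a single bond.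

The two levels differ in how the energy is computed, not in the structures: the geometries are those of B3LYP-D3(BJ)/def2-SVP; the energies are electronic, in the gas phase; each reaction energy is taken between the reactant and the product, each at its lowest located minimum.

From M06-2X/def2-TZVP to ωB97M-V/def2-TZVP this step's reaction energy goes from 5.7 kcal/mol to 6.9 kcal/mol: a shift of +1.2 kcal/mol.

In this class, with 193 steps counted, the shift has its median at +1.1 kcal/mol; +0.6 kcal/mol to +1.5 kcal/mol holds eight of ten; this step, one of those counted, lies inside that span.

As to a further step of the class, the class's rule gives that step's reaction energy at ωB97M-V/def2-TZVP as the one at M06-2X/def2-TZVP plus 1.1 kcal/mol, allowing 0.5 kcal/mol, as far as that span reaches from the median; such a margin covers the move from one level to the other and says nothing of the error left at the second.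

For this step the rule yields 5.7 kcal/mol plus 1.1 kcal/mol, that is 6.8 kcal/mol; at ωB97M-V/def2-TZVP the calculation gives 6.9 kcal/mol; the difference, 0.1 kcal/mol, is inside the margin; taken over unchanged, the value at M06-2X/def2-TZVP would lie 1.2 kcal/mol from the one at ωB97M-V/def2-TZVP.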